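`CC(C)[C:8]1=[CH:6][CH2:5][S:2](=O)(=O)[CH2:9][CH:10]=[C:3]1C>>CC(C)/[C:8](=[C:3](\C)[CH:10]=[CH2:9])[CH:6]=[CH2:5].O=[S:2]=O`

`C[C:3]1=[CH:10][CH2:9][S:2](=O)(=O)[CH2:5][CH:6]=[C:8]1C#N>>C/[C:3]([CH:10]=[CH2:9])=[C:8](\C#N)[CH:6]=[CH2:5].O=[S:2]=O`

The two reactions drawn here belong to one class: read from left to right, each is a cheletropic loss of sulfur dioxide from a 2,7-dihydrothiepine 1,1-dioxide to a hexa-1,3,5-triene whose middle double bond is cis along the chain.

The single change between the two structures lies on C8: the isopropyl member carries an isopropyl group there, the cyano member a cyano group. Each reactant is a seven-membered ring of one sulfur atom and six carbon atoms. In both members, S2 bears two oxygen atoms and is bonded to the methylene carbons C5 and C9, and C3 bears a methyl group. The ring double bonds are C8-C6 and C10-C3, linked through C3-C8. The same two bonds break in both members, C9-S2 and C5-S2, and no bond forms between atoms that were unbonded in the reactant. Along the carbon chain, C9-C10 rises to a double bond, C6-C5 rises to a double bond and C3-C8 rises to a double bond, while C10-C3 drops to a single bond and C8-C6 drops to a single bond. The changed group sits on C8, a carbon that keeps all its neighbours. C6 stands between C8 and C5, one of the two carbons that lose their bond to sulfur. The products are sulfur dioxide and an open-chain triene, with C5 and C9 as its methylene ends.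

Which barrier is the lower is said only for gaps over 1.0 kcal/mol; a barrier means, for both members, the height above the reactant at its lowest located minimum; the barriers are given at B3LYP-D3(BJ)/def2-SVP, in the gas phase, all of them; each structure is optimised at B3LYP-D3(BJ)/def2-SVP, and the harmonic frequencies are computed on it at the same level; 298.15 K and 1 atm, ideal gas, are the conditions of the free energies.

In electronic energy, the isopropyl member has a barrier of 24.1 kcal/mol and the cyano member one of 21.3 kcal/mol; between the two lies a gap of 2.8 kcal/mol, the cyano member being the lower.

In free energy one finds a barrier of 19.2 kcal/mol for the isopropyl member and of 16.4 kcal/mol for the cyano member, a gap of 2.8 kcal/mol with the cyano member as the lower.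

Going from electronic energy to free energy, the barrier of the isopropyl member moves by -4.9 kcal/mol, that of the cyano member by -4.9 kcal/mol: taken as the cyano member's barrier less the isopropyl member's, the gap is -2.8 kcal/mol before the change and after, the same to the tenth.

Among 128 counted pairs that 92 reactions of the class form, the median size of a barrier's move is 4.3 kcal/mol, that of a gap's move 0.4 kcal/mol; 0.8 kcal/mol or less is the move of eight gaps in ten; 67 of the pairs have a gap that is called in electronic energy: in free energy the order is kept in 53 of these, turned round in none and too close to call in 14; this pair is among those counted.

With a further pair of the class in view, take the gap in electronic energy as the estimate of the gap in free energy, usually to within 0.8 kcal/mol; a single barrier is another matter: its median move, 4.3 kcal/mol, is at least twice the gap's, 0.4 kcal/mol; the 0.8 kcal/mol comes from the spread of the gaps' moves and says nothing of the error of the harmonic treatment.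

This pair's own move of the gap, 0.0 kcal/mol, lies within the 0.8 kcal/mol that covers eight cases of ten; the order of the two holds, with the cyano member the lower in electronic energy as in free energy.

How often such an estimate holds was counted on some computed cases of the class; for further cases it may hold less often.

B3LYP-D3(BJ)/def2-SVP puts the electronic barriers too low: on the same geometries ωB97M-V/def2-TZVP gives 41.4 kcal/mol for the isopropyl member and 37.7 kcal/mol for the cyano member.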